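`C[O:5][C:8](=O)N[CH:9](C)C`

The starting molecule is a methyl carbamate of isopropylamine: the carbonyl carbon C8 carries a doubly bonded oxygen, the methoxy oxygen O5 and a nitrogen, and that nitrogen holds the isopropyl group through C9, which bears two methyl groups and the hydrogen H9. The step as drawn is `C[O:5][C:8](=O)N[CH:9](C)C>>C[C:9]1(C)N[C:8]1=O.C[OH:5]`. In this step, as in every member of its class, a carbon-carbon bond forms, a hydrogen-oxygen bond forms, a carbon-hydrogen bond breaks and a carbon-oxygen bond breaks; the members are steps that start from one molecule, all from two public data sets and recomputed here. In the steps of one class the same bonds change and the same ones share an atom; the members have at most 10 non-hydrogen atoms.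

One molecule goes in and two come out. C8-O5 breaks, and the methoxy group comes off the carbonyl carbon. C9-H9 breaks, and the isopropyl carbon gives up its hydrogen. O5-H9 forms, which makes the methoxy group into methanol, `C[OH:5]`. C9-C8 forms between two carbons that are both bonded to the same nitrogen in the starting molecule. At the saddle point C8, O5, H9 and C9 form a ring of four atoms. The nitrogen lies between the two carbons in the chain, so the new carbon-carbon bond closes a ring. The other product, `C[C:9]1(C)N[C:8]1=O`, has a three-membered ring made of two carbons and that nitrogen, with the carbonyl group as one ring member. In it C8 bears the carbonyl oxygen, the nitrogen and C9, while C9 bears two methyl groups, the nitrogen and C8.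

Measured from the minimum at the reactant end of the path, the two barriers share one level, B3LYP-D3(BJ)/def2-SVP, which also gave geometries and harmonic frequencies; the gas counts as ideal, 1 atm, 298.15 K; in this class one molecule passes through the saddle point. To the electronic barrier are added the changes in zero-point energy and thermal enthalpy and the entropy term, which is minus the temperature times the change in entropy. A correction of -5.8 kcal/mol leads from this step's barrier of 97.6 kcal/mol in electronic energy to 91.8 kcal/mol in free energy. The entropy term alone comes to -0.7 kcal/mol: a single molecule keeps its translation and nearly all its rotation on the way to the saddle point. 34 of this class's steps give a median correction of -4.8 kcal/mol; their middle four fifths span -6.7 kcal/mol to -3.3 kcal/mol; the step told here lies inside that range. The rule to carry over: electronic barrier less 4.8 kcal/mol gives the barrier in free energy, within 1.9 kcal/mol for at least four in five counted steps. Here: 92.8 kcal/mol with the median correction, 91.8 kcal/mol by the calculation: 1.0 kcal/mol apart, inside the margin.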